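I start with what I can see in the drawing of `c1ccc([N-:5][N+:8]#[CH:2])cc1.C[C:3]#[C:9]CO>>C[c:3]1[n:5](-c2ccccc2)[n:8][cH:2][c:9]1CO`. The phenyl group sits on N5, the nitrogen with the formal negative charge. Its neighbour N8 has the formal positive charge and is joined to C2, a carbon that bears one hydrogen. On the other partner, C3 carries a methyl group and C9 carries a hydroxymethyl group. C2-N8 and C9-C3 are both drawn as triple bonds in the reactants, and in the product each of them stands inside the ring.

As drawn, from left to right, this step is a 1,3-dipolar cycloaddition of a nitrile imine to an alkyne.

The drawn product has two new bonds, C2-C9 and N5-C3, and they close a five-membered ring. The methyl group ends up on the ring carbon beside the nitrogen with the phenyl group, and the hydroxymethyl group ends up on the ring carbon beside C2.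

The calculation located the saddle point and the minima on both sides at B3LYP-D3(BJ)/def2-SVP in the gas phase. At that saddle point the reacting atoms form a ring of five atoms. How high is the barrier for this step, how much energy separates the two sides, and how far do those numbers differ from level to level?

Unless the sentence names something else, read every energy as electronic energy at B3LYP-D3(BJ)/def2-SVP in the gas phase and every barrier as measured from the separated molecules.

On the optimised structures themselves, the step has a barrier of 4.8 kcal/mol at B3LYP-D3(BJ)/def2-SVP in the gas phase, in electronic energy, above the separated molecules. The full change from the two reactants to the ring product comes with a reaction energy of -106.6 kcal/mol at B3LYP-D3(BJ)/def2-SVP in the gas phase, in electronic energy, between the separate, relaxed molecules of the two sides.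

Now the same structures go through two further single-point calculations. The first of them yields a barrier of 10.0 kcal/mol at B3LYP/6-31G(d)//B3LYP-D3(BJ)/def2-SVP in the gas phase, in electronic energy, above the separated molecules. For the full change it gives a reaction energy of -99.5 kcal/mol at B3LYP/6-31G(d)//B3LYP-D3(BJ)/def2-SVP in the gas phase, in electronic energy, between the separate, relaxed molecules of the two sides. Set against B3LYP-D3(BJ)/def2-SVP, B3LYP/6-31G(d)//B3LYP-D3(BJ)/def2-SVP raises the barrier, counted from the separated molecules, by 5.2 kcal/mol; both barriers are in electronic energy in the gas phase.

The second single-point calculation yields a barrier of 7.9 kcal/mol at ωB97X-D/def2-SVP//B3LYP-D3(BJ)/def2-SVP in the gas phase, in electronic energy, above the separated molecules. For the full change it gives a reaction energy of -116.0 kcal/mol at ωB97X-D/def2-SVP//B3LYP-D3(BJ)/def2-SVP in the gas phase, in electronic energy, between the separate, relaxed molecules of the two sides. Set against B3LYP-D3(BJ)/def2-SVP, ωB97X-D/def2-SVP//B3LYP-D3(BJ)/def2-SVP raises the barrier, counted from the separated molecules, by 3.1 kcal/mol; both barriers are in electronic energy in the gas phase. Outside that comparison, ωB97M-V/def2-TZVP, which benchmarks usually find more accurate, gives this step a reaction energy of -108.8 kcal/mol on the same geometries.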